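`CC(=O)[CH:1]=[N+:8]=[N-:5].CC[C:4](C)=[CH2:7]`

Look at what sits on the atoms that are going to react. In the left partner, C1 carries an acetyl group and one hydrogen, and it is joined to N8, which is joined in turn to the terminal nitrogen N5. N8 bears a formal positive charge and N5 a formal negative one. In the right partner, C4 carries a methyl group and an ethyl group and is double-bonded to C7, a methylene end with two hydrogens. Here is the reaction as drawn: `CC(=O)[CH:1]=[N+:8]=[N-:5].CC[C:4](C)=[CH2:7]>>CC[C@@:4]1(C)[C@@H:1](C(C)=O)[N:8]=[N:5][CH2:7]1`.

What do you see when you set the two sides next to each other? Take the carbon-nitrogen-nitrogen chain and give each of its ends a partner. The carbon with the acetyl group meets the carbon with the methyl and ethyl groups, and the terminal nitrogen meets the methylene end. So which bonds form? C1-C4 forms and N5-C7 forms: two new bonds, and none breaks. C1-N8 drops to a single bond, and so does C4-C7.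

And what do you end up with? You get `CC[C@:4]1(C)[CH2:7][N:5]=[N:8][C@@H:1]1C(C)=O`, a five-membered ring. Walk round it and you pass C4, C1, N8, N5 and C7, then C4 again. N8 and N5 stand double-bonded in the ring and bear no formal charge on this side of the arrow. C1 and C4 are both stereocentres as drawn.

Now go to the saddle point of this step. There the reacting atoms form a ring of five atoms, and the acetyl group's carbonyl is turned s-trans to the C1-N8 bond. How high does that saddle point lie?

Energies are electronic, at B3LYP-D3(BJ)/def2-SVP; the barrier is counted from the complex of the two partners; each number in a solvent rests on single points at the gas-phase geometries and is set against the gas phase; 0.5 kcal/mol or less counts as about the same. The calculation gives this step a barrier of 24.4 kcal/mol in the gas phase. The conductor-like model raises the barrier by 0.1 kcal/mol in acetonitrile and leaves it unchanged to the tenth of a kcal/mol in toluene: both count as about the same as in the gas phase. SMD lowers the barrier by 0.5 kcal/mol in acetonitrile and lowers it by 0.4 kcal/mol in toluene: both count as about the same as in the gas phase. C1 keeps its acetyl group throughout the step, and C4 keeps its methyl and ethyl groups. Between the conductor-like model and SMD the barrier differs most for acetonitrile: by 0.6 kcal/mol, SMD's being the lower. By charge is meant the IAO charge. The labelled atoms are C1 with its acetyl group, N8 and N5 of the nitrogen chain, and C4 and C7 of the double bond; at them C1-C4 and N5-C7 form, C1-N8 and C4-C7 drop to a single bond, and N8-N5 is drawn double on both sides. Signs aside, the labelled atoms bear 0.31 e less charge at the transition state than at the reactant end of the path. Take 100 steps computed alike whose labelled atoms bear over 0.10 e less charge, signs aside, at the transition state: acetonitrile in the conductor-like model lowers the barrier in 31 of them, leaves it about the same in 36 and raises it in 33; this step is among the 36 with about the same barrier; in SMD acetonitrile leaves this step's barrier about the same.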